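`Fc1ccc([C:6]#[N+:1][CH2-:8])cc1.C1[CH:4]=[CH:2]1`

A para-fluorophenyl ring on C6 and a methylene end at C8 flank N1 in the first molecule of `Fc1ccc([C:6]#[N+:1][CH2-:8])cc1.C1[CH:4]=[CH:2]1>>Fc1ccc([C:6]2=[N:1][CH2:8][C@H:2]3C[C@@H:4]23)cc1`, and in the second molecule a ring methylene bridges C2 and C4, each of which carries one hydrogen. The step drawn here, read from left to right, is a 1,3-dipolar cycloaddition of a nitrile ylide to an alkene. In the first molecule a triple bond joins C6 and N1, N1 bears a formal positive charge and C8 a formal negative charge. The second molecule is a three-membered carbon ring, and C4-C2 is its double bond. The product is a single neutral molecule with no formal charges: a bicycle in which a five-membered ring made up of C6, N1, C8, C2 and C4 shares an edge with the three-membered ring. Two bonds are new on the product side. C6-C4 forms between the aryl-bearing carbon and one alkene carbon, and C8-C2 forms between the methylene end and the other alkene carbon. C4-C2 drops to a single bond, and the triple bond between C6 and N1 appears as a double bond in the new ring. No bond between two atoms disappears altogether. C2 and C4, alike as drawn in the second molecule, are distinct stereocentres in the product, each drawn with a defined configuration.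

Throughout this class two molecules become one; the geometries, the harmonic frequencies and the energies all come from one level, B3LYP-D3(BJ)/def2-SVP in the gas phase; each reaction energy is the difference between the separate, relaxed molecules of the two sides: what the product side has, less what the reactant side has; each species counts as an ideal gas at 1 atm, 298.15 K. The electronic reaction energy of this step, -99.3 kcal/mol, becomes -79.2 kcal/mol in free energy: the correction amounts to +20.1 kcal/mol. By itself the entropy term is +15.1 kcal/mol: of two molecules' translation and rotation only one molecule's is left in the product; zero-point energy and thermal enthalpy make up the other +5.0 kcal/mol of the correction. Class aside, over 22,021 computed steps in which two molecules become one, none larger than 28 non-hydrogen atoms, the corrections centre on a median of +18.1 kcal/mol, with four in five between +16.1 kcal/mol and +19.7 kcal/mol; where no class is known, add 18.1 kcal/mol to the electronic reaction energy and keep a margin of 2.0 kcal/mol. That count is mostly of cycloadditions, though, and a whole class of any kind can lie outside its margin, often at about 15 kcal/mol. Narrowed to this class (262 counted steps) the median correction is +19.4 kcal/mol and four in five fall between +18.3 kcal/mol and +20.3 kcal/mol; this step's own correction lies inside that range. The reaction energy in free energy of a further step of this class is estimated by its electronic reaction energy plus 19.4 kcal/mol, the margin being 1.1 kcal/mol (how far that range reaches from its median); the margins told here describe the correction's spread, not the reaction energy's accuracy. On this step the coarser rule gives -81.2 kcal/mol against -79.2 kcal/mol computed: 2.0 kcal/mol apart, inside the coarser rule's margin of 2.0 kcal/mol. Worked with the class's median, -99.3 kcal/mol plus 19.4 kcal/mol comes to -79.9 kcal/mol, 0.7 kcal/mol from the computed -79.2 kcal/mol, inside the class's margin of 1.1 kcal/mol; of the two the class's rule lands nearer.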